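What can the drawing itself tell a sceptic before any energy is quoted? Here it is: `COC(=O)[CH-:2][N+:1](=O)[O-].CC[C:5](=[CH2:6])[CH:9]=[O:4]>>CC/[C:5]([CH2:6][C@H:2](C(=O)OC)[N+:1](=O)[O-])=[CH:9]\[O-:4]`. On the left, C2 bears the formal negative charge. It carries a hydrogen, a methyl ester group and a nitro group, the last attached through N1. In the second molecule, C6 is a terminal methylene carbon, doubly bonded to C5. C5 bears an ethyl group and is also joined to C9, the aldehyde carbon, which is doubly bonded to O4. What must change can be read straight off both sides. C2-C6 is the one new bond. C6-C5 drops to a single bond and C5-C9 rises to a double bond. C9-O4 drops to a single bond, and the negative charge now stands on O4. C2 has become a stereocentre.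

As drawn, from left to right, this step is a conjugate addition to an unsaturated carbonyl compound.

What should the structures alone lead one to suppose about the climb? The forecaster reasoned that a charge shared between the nitro group and the ester carbonyl would make C2 a soft and reluctant donor. The forecaster judged the terminal carbon C6 of an aldehyde-activated alkene to be among the most reactive acceptors. The ethyl group on C5 should slightly reduce the electrophilicity of the alkene. A polar continuum should screen the charge on both sides. The forecaster concluded that the barrier would be far from negligible. And where should the step end? A sigma bond gained at the expense of a pi bond should favour the product. A charge moving from a doubly stabilised position to a less delocalised aldehyde enolate should count against it. The forecaster reasoned that these effects would largely offset, and that the product would lie below the reactants.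

A careful reader next asks what any quoted height refers to. Unless something else is named, an energy here is an electronic energy at ωB97M-V/def2-TZVP on geometries from B3LYP-D3(BJ)/ma-def2-SVP (with p functions on hydrogen) in a conductor-like polarizable continuum model of dimethyl sulfoxide, and a barrier is counted from the separated molecules; the geometries were optimised in that medium too.

How high, then, is the saddle point? The calculation gives a barrier in electronic energy above the separated molecules at ωB97M-V/def2-TZVP//B3LYP-D3(BJ)/ma-def2-SVP (with p functions on hydrogen) in a conductor-like polarizable continuum model of dimethyl sulfoxide that comes to 10.2 kcal/mol. On that height, the blind forecast of 9.0 kcal/mol for the barrier in electronic energy above the separated molecules at ωB97M-V/def2-TZVP//B3LYP-D3(BJ)/ma-def2-SVP (with p functions on hydrogen) in a conductor-like polarizable continuum model of dimethyl sulfoxide came out 1.2 kcal/mol too low, which counts as a hit.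

Is this answer tied to one level of theory? The barrier in electronic energy above the separated molecules in a conductor-like polarizable continuum model of dimethyl sulfoxide, always with the saddle point and the minima on both sides as optimised at B3LYP-D3(BJ)/ma-def2-SVP (with p functions on hydrogen), comes to 7.1 kcal/mol at B3LYP-D3(BJ)/ma-def2-SVP (with p functions on hydrogen), 8.6 kcal/mol at B3LYP-D3(BJ)/def2-TZVP, 5.8 kcal/mol at PBE0-D3(BJ)/def2-TZVP and 10.2 kcal/mol at ωB97M-V/def2-TZVP.

What remains to ask about is the medium, and three continua can be compared. Going from the gas phase to a conductor-like polarizable continuum model of dichloromethane at B3LYP-D3(BJ)/ma-def2-SVP (with p functions on hydrogen), both on the geometries optimised in a conductor-like polarizable continuum model of dimethyl sulfoxide, in electronic energy, raises the barrier, counted from the separated molecules, by 8.8 kcal/mol. Likewise, going from the gas phase to a conductor-like polarizable continuum model of dimethyl sulfoxide at B3LYP-D3(BJ)/ma-def2-SVP (with p functions on hydrogen), both on the geometries optimised in a conductor-like polarizable continuum model of dimethyl sulfoxide, in electronic energy, raises the barrier, counted from the separated molecules, by 9.7 kcal/mol. And going from the gas phase to a conductor-like polarizable continuum model of water at B3LYP-D3(BJ)/ma-def2-SVP (with p functions on hydrogen), both on the geometries optimised in a conductor-like polarizable continuum model of dimethyl sulfoxide, in electronic energy, raises the barrier, counted from the separated molecules, by 9.8 kcal/mol.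

Where does the step lead?

The path ends with a reaction energy of 1.3 kcal/mol in electronic energy between the minima at the two ends of the path at ωB97M-V/def2-TZVP//B3LYP-D3(BJ)/ma-def2-SVP (with p functions on hydrogen) in a conductor-like polarizable continuum model of dimethyl sulfoxide.

It also shows a reaction energy of 4.5 kcal/mol in electronic energy between the minima at the two ends of the path at B3LYP-D3(BJ)/ma-def2-SVP (with p functions on hydrogen) in a conductor-like polarizable continuum model of dimethyl sulfoxide.

The calculation adds a reaction energy of -1.6 kcal/mol in electronic energy between the separate, relaxed molecules of the two sides at ωB97M-V/def2-TZVP//B3LYP-D3(BJ)/ma-def2-SVP (with p functions on hydrogen) in a conductor-like polarizable continuum model of dimethyl sulfoxide.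

The blind forecast of -5.0 kcal/mol for the reaction energy in electronic energy between the separate, relaxed molecules of the two sides at ωB97M-V/def2-TZVP//B3LYP-D3(BJ)/ma-def2-SVP (with p functions on hydrogen) in a conductor-like polarizable continuum model of dimethyl sulfoxide came out 3.4 kcal/mol too low.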